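The same two molecules stand at the start of all four paths: `C/[CH:9]=[CH:6]/[CH:1]=[CH2:8]` and `COC[CH:5]=[S:3]`. In the diene, C9 carries the methyl group and C8 is the bare methylene end of the four-carbon chain; in the other molecule, C5 carries the methoxymethyl group and is double-bonded to S3. Each path joins the ends of that chain to the two atoms of C5-S3 and closes a six-membered ring holding one sulfur atom. What differs is the orientation, and then the shape of the transition state.

In one orientation, drawn as `C/[CH:9]=[CH:6]/[CH:1]=[CH2:8].COC[CH:5]=[S:3]>>COC[C@H:5]1[C@@H:9](C)[CH:6]=[CH:1][CH2:8][S:3]1`, C9-C5 forms and C8-S3 forms. In the other, drawn as `C/[CH:9]=[CH:6]/[CH:1]=[CH2:8].COC[CH:5]=[S:3]>>COC[C@@H:5]1[CH2:8][CH:1]=[CH:6][C@H:9](C)[S:3]1`, C8-C5 forms and C9-S3 forms. The names of the paths say where sulfur ends up: at the less-substituted end when it bonds to the methylene carbon, at the more-substituted end when it bonds to the carbon with the methyl group. Each orientation then comes as an endo and an exo path, with methoxymethyl as the reference group, and the products differ in configuration: `COC[C@@H:5]1[S:3][CH2:8][CH:1]=[CH:6][C@@H:9]1C` against `COC[C@H:5]1[S:3][CH2:8][CH:1]=[CH:6][C@@H:9]1C`, and `COC[C@@H:5]1[CH2:8][CH:1]=[CH:6][C@H:9](C)[S:3]1` against `COC[C@@H:5]1[CH2:8][CH:1]=[CH:6][C@@H:9](C)[S:3]1`. On all four paths C5-S3 drops to a single bond, C9-C6 drops to a single bond, C1-C8 drops to a single bond, and C6-C1 rises to a double bond. Which orientation, and which of endo and exo, carries the lowest barrier? Does anything at the transition states go along with that barrier?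

How far have the new bonds come at each saddle point? By bond order is meant the Wiberg bond order in the IAO basis, by charge the IAO charge, at B3LYP-D3(BJ)/def2-SVP. In the calculation, on average the two forming bonds stand at 31% of their change in bond order at the transition state of the endo sulfur at less-substituted end path, and at the transition state of the endo sulfur at less-substituted end path, C9-C5 and C8-S3 are about equally far along. That path shows a synchronicity of 0.97 at the transition state of the endo sulfur at less-substituted end path. Next, on average the two forming bonds stand at 36% of their change in bond order at the transition state of the exo sulfur at less-substituted end path, and that path shows a synchronicity of 0.89 at the transition state of the exo sulfur at less-substituted end path. In the opposite orientation, on average the two forming bonds stand at 27% of their change in bond order at the transition state of the endo sulfur at more-substituted end path, and that path shows a synchronicity of 0.84 at the transition state of the endo sulfur at more-substituted end path. Last, on average the two forming bonds stand at 28% of their change in bond order at the transition state of the exo sulfur at more-substituted end path, and that path shows a synchronicity of 0.91 at the transition state of the exo sulfur at more-substituted end path. As for the position on the path, the transition state is early in all four paths.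

How high is each barrier? The level is ωB97M-V/def2-TZVP//B3LYP-D3(BJ)/def2-SVP in the gas phase, the energies are given in electronic energy and a barrier is counted from the separated molecules, unless something else is named. The four paths then come out like this, in rising order of the barrier in electronic energy above the separated molecules at ωB97M-V/def2-TZVP//B3LYP-D3(BJ)/def2-SVP in the gas phase: the endo sulfur at more-substituted end path, 6.0 kcal/mol; the endo sulfur at less-substituted end path, 8.4 kcal/mol, and the exo sulfur at more-substituted end path, 8.6 kcal/mol, about the same; the exo sulfur at less-substituted end path, 10.7 kcal/mol.

Which of the two endo paths has the edge? Here the barrier in electronic energy above the separated molecules at ωB97M-V/def2-TZVP//B3LYP-D3(BJ)/def2-SVP in the gas phase of the endo sulfur at more-substituted end path lies 2.4 kcal/mol below that of the endo sulfur at less-substituted end path. The endo sulfur at more-substituted end path is favoured over the endo sulfur at less-substituted end path, of the paths computed. Within that same orientation, the barrier in electronic energy above the separated molecules at ωB97M-V/def2-TZVP//B3LYP-D3(BJ)/def2-SVP in the gas phase of the endo sulfur at more-substituted end path lies 2.6 kcal/mol below that of the exo sulfur at more-substituted end path. Across both changes of orientation and shape, the barrier in electronic energy above the separated molecules at ωB97M-V/def2-TZVP//B3LYP-D3(BJ)/def2-SVP in the gas phase of the endo sulfur at more-substituted end path lies 4.7 kcal/mol below that of the exo sulfur at less-substituted end path.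

What of the products? Computed from the relaxed molecules, in rising order of the reaction energy in electronic energy between the separate, relaxed molecules of the two sides at ωB97M-V/def2-TZVP//B3LYP-D3(BJ)/def2-SVP in the gas phase: the exo sulfur at less-substituted end path, -44.4 kcal/mol, and the exo sulfur at more-substituted end path, -44.2 kcal/mol, and the endo sulfur at more-substituted end path, -43.8 kcal/mol, about the same; the endo sulfur at less-substituted end path, -42.2 kcal/mol.

The remaining question concerns the charges at the saddle points. C5 is the carbon of the carbon-sulfur double bond in `COC[CH:5]=[S:3]`. Across the paths, in rising order of the charge on C5 at the transition state: the exo sulfur at less-substituted end path, -0.27 e; the endo sulfur at less-substituted end path, -0.23 e, and the exo sulfur at more-substituted end path, -0.23 e, about the same; the endo sulfur at more-substituted end path, -0.20 e. Does the charge on C5 at the transition state go along with the barrier here?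

Among the four paths, in every pair that differs in both, the lower barrier in electronic energy above the separated molecules at ωB97M-V/def2-TZVP//B3LYP-D3(BJ)/def2-SVP in the gas phase goes with the less negative charge on C5 at the transition state.

The next atom is S3. The calculation has a charge of -0.12 e on S3 at the transition state of the endo sulfur at more-substituted end path and a charge of -0.09 e on S3 at the transition state of the endo sulfur at less-substituted end path. Beside these stand a charge of -0.10 e on S3 at the transition state of the exo sulfur at more-substituted end path and a charge of -0.02 e on S3 at the transition state of the exo sulfur at less-substituted end path. Does the charge on S3 at the transition state go along with the barrier here?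

Among the four paths, in every pair that differs in both, the lower barrier in electronic energy above the separated molecules at ωB97M-V/def2-TZVP//B3LYP-D3(BJ)/def2-SVP in the gas phase goes with the more negative charge on S3 at the transition state; in one further pair the barrier differs though that charge does not.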